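`[CoH:5]<-1(<-[P:2](c2ccccc2)(C)C)(<-[CH:4](c2c(ccnc2)-c2cnc(N)nc2C2CC2)=[CH2:3]1)(<-[C-]#[O+])<-[C-]#[O+]`

A: The organic partner is a vinylpyridine, and it sits side-on on cobalt, Co5, through the alkene carbons C3 and C4.

B: What hangs on that alkene?

A: C4 carries the pyridine ring, and C3 is the terminal methylene carbon. The pyridine ring is joined directly to a pyrimidine ring, which bears an amino group and a cyclopropyl group. Here is the step: `[CoH:5]<-1(<-[P:2](c2ccccc2)(C)C)(<-[CH:4](c2c(ccnc2)-c2cnc(N)nc2C2CC2)=[CH2:3]1)(<-[C-]#[O+])<-[C-]#[O+]>>[Co:5]([CH2:3][CH2:4]c1cnccc1-c1cnc(nc1C1CC1)N)(<-[P:2](C)(C)c1ccccc1)(<-[C-]#[O+])<-[C-]#[O+]`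

B: What sits on the metal besides the alkene?

A: In the starting complex Co5 bears dimethylphenylphosphine and two carbon monoxide ligands. H5 is bonded to Co5 as well.

B: Which atoms move?

A: C4-H5 forms, and Co5-H5 and Co5-C4 pass into an agostic contact. C3 stays on Co5 and ends as its alkyl carbon, with C3-C4 as the chain behind it.

B: What do we call that?

A: What happens here is an insertion of an alkene into a cobalt-hydrogen bond that gives the linear alkyl.

B: The drawing leaves the layout on the metal open. How many arrangements were taken up?

A: One arrangement of the ligands was computed.

B: Where does the phosphorus stand?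

A: On Co5, P2 starts beside H5, and at the end it still stands beside H5.

B: Is the alkene ready for H5 at the start?

A: At the start the alkene is already lined up with the bond from Co5 to H5.

B: Which spin state applies?

A: The complex was treated as a singlet throughout.

B: Did the amino group or the ring nitrogens get a turn?

A: No other reactive group of the molecule was tried.

B: And where does the complex come from?

A: This is a single step of the cycle, from a complex taken as formed.

B: Then how were the structures obtained?

A: The source of energies and coordinates is OrbMol v2, a neural network potential; OrbMol v2 approximates ωB97M-V/def2-TZVPD, and a small network taught at this level on like steps corrected both geometries and energies.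

B: Start with the metal and H5.

A: Co5-H5 is 1.48 Å at the outset, 1.50 Å at the top and 1.72 Å at the finish. Co5-C4 is 2.20 Å at the outset, 2.10 Å at the top and 2.20 Å at the finish.

B: And the alkene carbons?

A: C4-C3 is 1.37 Å at the outset, 1.42 Å at the top and 1.50 Å at the finish. At the top Co5-C3 is 2.03 Å, at the finish 1.95 Å.

B: How does H5 reach C4?

A: C4-H5 moves from 1.61 Å at the top to 1.18 Å at the finish. The angle Co5-H5-C4 is 85° at the top, and at the top the angle C3-Co5-H5 comes to 87°.

B: Does the phosphine stay put?

A: Co5-P2 is 2.16 Å at the outset, 2.19 Å at the top and 2.20 Å at the finish.

B: What holds the chain at the finish?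

A: At the end H5 and C4 are held by Co5 in an agostic contact that is not drawn.

B: Now the energies.

A: Barriers count from the first minimum, in gas-phase electronic energy. The path crosses a saddle point 4.0 kcal/mol above the start. The barrier belongs to one initial conformer.

B: Where does the step end?

A: The step ends 2.4 kcal/mol below its start.

B: Any warning to attach to those energies?

A: Zero-point energy is not part of the electronic energies, while a hydrogen moves in this step. Which carbon ends on cobalt was set by the drawing and not found by the calculation.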